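Which bonds have to be made and broken between the labelled atoms of `CC[CH:6](CC)[C:4](=O)[N:5]=[N+:7]=[N-:1]>>CC[CH:6](CC)[N:5]=[C:4]=O.[N:7]#[N:1]`?

The step drawn here, read from left to right, is a Curtius rearrangement.

One bond forms, C6-N5. Two bonds break, C6-C4 and N5-N7. On the left of the arrow C6 is bonded to C4; on the right it is bonded to N5, and N5 and N7 stand in separate molecules.

What is the starting molecule? The reactant `CC[CH:6](CC)[C:4](=O)[N:5]=[N+:7]=[N-:1]` is a single molecule, an acyl azide, and no ring stands anywhere in it. C4 is a carbonyl carbon: it bears a double bond to oxygen, a single bond to C6 and a single bond to N5. The three nitrogens stand in a row, N5, N7, N1, joined by two double bonds. N7 bears a formal positive charge and N1 a formal negative charge. The two formal charges cancel, so the molecule as a whole is neutral.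

What sits at C6? Beyond its bond to C4, this carbon bears one hydrogen and two ethyl groups. The two ethyl groups are identical, so C6 is no stereocentre. The hydrogen and both ethyl groups stand on C6 on each side of the arrow, and none of their bonds is among those that change. The oxygen likewise remains on C4.

What is new on the right of the arrow? One molecule has become two, the isocyanate `CC[CH:6](CC)[N:5]=[C:4]=O` and dinitrogen `[N:7]#[N:1]`, both drawn without formal charges. C4-N5 rises to a double bond, which leaves C4 with two double bonds, one to N5 and one to oxygen, and with no bond to any other carbon. N5 now bears C6. N7-N1 rises to a triple bond.

Counted from the reactant at its lowest located minimum; in this class one molecule passes through the saddle point; all at B3LYP-D3(BJ)/def2-SVP, geometries and harmonic frequencies too, as an ideal gas at 298.15 K and 1 atm. The Gibbs free energy of activation is the electronic barrier plus the changes in zero-point energy and thermal enthalpy, plus the entropy term, which is minus the temperature times the change in entropy. In electronic energy 33.4 kcal/mol, in free energy 30.3 kcal/mol: this reaction's correction comes to -3.1 kcal/mol. The entropy term alone comes to -0.6 kcal/mol: a single molecule keeps its translation and nearly all its rotation on the way to the saddle point. 220 reactions of the class are counted: their median correction is -3.6 kcal/mol, and four of five run from -4.9 kcal/mol to -3.1 kcal/mol; here it lies at the upper end of that range. What to try on a further reaction of the class: take off 3.6 kcal/mol, allow a margin of 1.3 kcal/mol; at least four cases in five stayed inside that. What the median correction gives here, 29.8 kcal/mol, misses the computed 30.3 kcal/mol by 0.5 kcal/mol: inside the margin.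

How often such an estimate holds was counted on some computed cases of the class; for further cases it may hold less often.

On the same geometries the more reliable ωB97M-V/def2-TZVP gives this step an electronic barrier of 25.6 kcal/mol.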